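`C=[CH:3]O.N=[C:5](N)[NH2:2]`

Which of the bonds C5-C3, N2-H3, C3-H3 and C5-N2 form and which break in `C=[CH:3]O.N=[C:5](N)[NH2:2]>>[H]/N=[C:5](\N)[C:3](=C)O.[NH3:2]`, and how large is the barrier of this step? A class here gathers steps in which the same bonds change; in this step a carbon-carbon bond forms, a hydrogen-nitrogen bond forms, a carbon-hydrogen bond breaks and a carbon-nitrogen bond breaks; its fellow members are steps that start from two molecules, from a public data set, recomputed here. The sorting looks at the changing bonds and at which of them share an atom, at nothing beyond in the molecules; the members hold up to 10 non-hydrogen atoms.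

Two bonds form and two break: C5-C3 and N2-H3 are new, while C3-H3 and C5-N2 are lost. One reactant, `C=[CH:3]O`, is ethenol, in which C3 carries a hydroxyl group and the hydrogen H3 and is double-bonded to a methylene end. The other reactant, `N=[C:5](N)[NH2:2]`, is guanidine, in which C5 carries an imine nitrogen through a double bond and two amino nitrogens through single bonds; the labelled one of these, N2, bears two hydrogens. At the saddle point C3, H3, N2 and C5 make up a ring of four reacting atoms. New in the product `[H]/N=[C:5](\N)[C:3](=C)O` is the C5-C3 bond: C5 now bears the imine nitrogen, the remaining amino nitrogen and C3, and C3 bears the hydroxyl group, the methylene end and C5. N2 ends up in ammonia, `N`, with the former H3 as its third hydrogen.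

On geometries from B3LYP-D3(BJ)/def2-SVP throughout: electronic energies in the gas phase, with barriers from the separated molecules. Between B3LYP-D3(BJ)/def2-SVP and ωB97M-V/def2-TZVP this step's barrier moves by +4.5 kcal/mol: from 68.7 kcal/mol to 73.2 kcal/mol. Of its class 130 steps are computed alike: for them that move has a median of +4.6 kcal/mol, and eight of ten lie between +3.1 kcal/mol and +6.4 kcal/mol: this step lies inside that span. The rule to carry over to a next step of this class computed alike: barrier at B3LYP-D3(BJ)/def2-SVP plus the class's median gives the barrier at ωB97M-V/def2-TZVP, within 1.8 kcal/mol for eight of ten or more of the steps counted. With nothing added this step's barrier at B3LYP-D3(BJ)/def2-SVP lies 4.5 kcal/mol from the one at ωB97M-V/def2-TZVP; the class's median brings it to 73.3 kcal/mol, which is 0.1 kcal/mol off: within the allowance. This step belongs to the 130 steps counted.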